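`O/[N:1]=[CH:4]\O.C[CH:8]=O`

C4-H8, N1-C8, C8-H8 and C4-N1: which of these have to be made and which broken in `O/[N:1]=[CH:4]\O.C[CH:8]=O>>C[C:8](=O)[N:1](O)[CH2:4]O`? A carbon-hydrogen bond forms, a carbon-nitrogen bond forms, a carbon-hydrogen bond breaks and a carbon-nitrogen double bond becomes a single bond: this step and the other members of its class, steps that start from two molecules, taken from a public data set and computed anew, share this pattern of bonds. The sorting looks at the changing bonds and at which of them share an atom, at nothing beyond in the molecules; the members hold up to 9 non-hydrogen atoms.

What are the two molecules? `O/[CH:4]=[N:1]\O` is an open chain with a carbon-nitrogen double bond between C4 and N1. C4 carries a hydroxy group and one hydrogen, and N1 carries a hydroxy group. `C[CH:8]=O` is acetaldehyde, whose carbonyl carbon C8 carries a methyl group, the carbonyl oxygen and the hydrogen H8.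

Which atoms meet? H8 passes from C8 to C4: C8-H8 breaks and C4-H8 forms. C8 attaches to N1 through the new bond N1-C8, and C4-N1 drops to a single bond. At the saddle point the reacting atoms C4, N1, C8 and H8 form a ring of four atoms.

What is new in the product? In `C[C:8](=O)[N:1](O)[CH2:4]O`, C8 is the carbonyl carbon of an acetyl group on N1. N1 bears C8, C4 and its hydroxy group. C4 is a methylene carbon with its hydroxy group and two hydrogens, the former H8 among them.

Barriers from the separated molecules, in electronic energy, in the gas phase, on geometries optimised at B3LYP-D3(BJ)/def2-SVP.

At B3LYP/def2-SVP this step's barrier is 59.6 kcal/mol, at B3LYP-D3(BJ)/def2-SVP 55.4 kcal/mol: a move by -4.2 kcal/mol. Over 32 steps of the class, computed alike, that change has a median of -4.7 kcal/mol; its middle eight tenths run from -5.8 kcal/mol to -3.5 kcal/mol: this step lies inside that span. Take the barrier at B3LYP/def2-SVP of a next step computed alike and add the median of its class; the barrier at B3LYP-D3(BJ)/def2-SVP should lie within 1.2 kcal/mol of that: eight of ten or more of the counted steps lay inside. Taken as it is, this step's barrier at B3LYP/def2-SVP misses the one at B3LYP-D3(BJ)/def2-SVP by 4.2 kcal/mol; with the median added it reads 54.9 kcal/mol and misses by 0.5 kcal/mol: within the allowance. This step is one of the 32 steps counted.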